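I start with what is drawn. The reaction is `C/[N+:9]([CH2-:5])=[CH:3]/C.COC(=O)CC[C:1]#[CH:7]>>COC(=O)CC[C:1]1=[CH:7][CH2:5][N:9](C)[C@@H:3]1C`. In the azomethine ylide, C5 is a methylene end with the formal negative charge, N9 carries a methyl group and the formal positive charge, and C3 carries a methyl group. In the alkyne, C7 carries a hydrogen and C1 carries the chain. Two bonds form, C3-C1 and C5-C7, and a five-membered ring closes.

Now the one change. I set `[CH:7]#[C:1]Cc1ncco1` against `[CH:7]#[C:1]CCC(=O)OC`. Both have a methylene on C1. In the (methoxycarbonyl)methyl member that methylene bears a further methylene and then the ester group. In the oxazol-2-yl member it bears the oxazole ring directly. The ylide stays the same. The change sits on the atom next to C1, and C1 gains a bond.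

The forecaster reasoned that the barrier would depend mainly on how low the empty orbital of the alkyne would sit. It expected the oxazole ring to lower that orbital a little further than the remote ester group. It thought the flat ring near C1 would work against that. The forecaster judged these influences to be second order and opposed. It concluded that the two barriers should come out about the same.

Here the level is ωB97M-V/def2-TZVP//B3LYP-D3(BJ)/def2-SVP in the gas phase, energies are told in electronic energy and a barrier is measured from the separated molecules, save where something else is named. Turning to the two barriers: the blind forecast that the two barriers would come out about the same does not hold: the barrier in electronic energy above the separated molecules at ωB97M-V/def2-TZVP//B3LYP-D3(BJ)/def2-SVP in the gas phase for the oxazol-2-yl member, -1.0 kcal/mol, is lower than that for the (methoxycarbonyl)methyl member, 1.9 kcal/mol. The barrier in electronic energy above the separated molecules at ωB97M-V/def2-TZVP//B3LYP-D3(BJ)/def2-SVP in the gas phase of the oxazol-2-yl member lies 2.9 kcal/mol below that of the (methoxycarbonyl)methyl member. The blind forecast of 0.6 kcal/mol for the gap between the two barriers in electronic energy above the separated molecules at ωB97M-V/def2-TZVP//B3LYP-D3(BJ)/def2-SVP in the gas phase came out 2.3 kcal/mol too small.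

Next I go to each transition state. By bond order is meant the Wiberg bond order in the IAO basis, by charge the IAO charge, at B3LYP-D3(BJ)/def2-SVP. The change stands beside C1. The bond to ask about is C3-C1, with C5-C7 beside it. C5-C7 and C3-C1 are about equally far along at the transition state of the (methoxycarbonyl)methyl member. At the transition state of the oxazol-2-yl member, C5-C7 and C3-C1 are about equally far along.

How evenly do the bonds change? I read a synchronicity of 0.98 at the transition state of the (methoxycarbonyl)methyl member, and then a synchronicity of 0.93 at the transition state of the oxazol-2-yl member. Where on the path do these saddle points stand? The transition state is early in both members. The two members are about the same in the mean share of their change in bond order that the two forming bonds have made, the charge on C3, the charge on C5 and the charge on C1, all at the transition state. One reacting atom remains, C7. I find C7 with a charge of -0.28 e at the transition state of the (methoxycarbonyl)methyl member and C7 with a charge of -0.26 e at the transition state of the oxazol-2-yl member.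

Where does the step end? I go to the relaxed products, `COC(=O)CCC1=CCN(C)[C@@H]1C` and `C[C@@H]1C(Cc2ncco2)=CCN1C`. The reaction energy in electronic energy between the separate, relaxed molecules of the two sides at ωB97M-V/def2-TZVP//B3LYP-D3(BJ)/def2-SVP in the gas phase for the oxazol-2-yl member, -88.0 kcal/mol, is lower than that for the (methoxycarbonyl)methyl member, -85.5 kcal/mol. One further pair of barriers remains. The barrier in electronic energy above the separated molecules at B3LYP-D3(BJ)/def2-SVP in the gas phase for the oxazol-2-yl member, -4.3 kcal/mol, is lower than that for the (methoxycarbonyl)methyl member, -1.3 kcal/mol.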